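The ring of atoms in which the bonds change comes straight out of the reaction as drawn: `Cl[C:3]1=[CH:8]C[CH:9]=[CH:6]1.COC(=O)C[CH:4]=[O:1]>>COC(=O)C[C@H:4]1[C@@H:8]2C[C@@H:9]([CH:6]=[C:3]2Cl)[O:1]1`. At the saddle point the reacting atoms form a ring of six, running C3, C6, C9, O1, C4, C8 and back to C3, and the shape is endo. The step drawn here, read from left to right, is a hetero-Diels-Alder reaction of a diene with a heterodienophile.

Take the two molecules one at a time. The diene `Cl[C:3]1=[CH:8]C[CH:9]=[CH:6]1` is a five-membered ring with a chlorine on C3. Its double bonds are C8-C3 and C6-C9, linked through C3-C6, and a methylene group joins C8 to C9. The other molecule, `COC(=O)C[CH:4]=[O:1]`, has its carbon-oxygen double bond C4-O1 at the end of a short chain, with a methylene group between C4 and the ester group.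

Now read across to the product, `COC(=O)C[C@@H:4]1[O:1][C@@H:9]2[CH:6]=[C:3](Cl)[C@H:8]1C2`. Two bonds form: C8-C4 and C9-O1. C4-O1 drops to a single bond. C8-C3 drops to a single bond, C6-C9 drops to a single bond, and C3-C6 rises to a double bond. The chlorine stays on C3.

The questions for anyone planning this reaction are plain. How high is the barrier? How far does that number differ from one level of theory to the next? Where does the product lie against the two starting molecules?

The saddle point and the minima on both sides were optimised at B3LYP-D3(BJ)/def2-SVP, and every other level here is a single point on those structures. The level is B3LYP-D3(BJ)/def2-SVP in the gas phase, the energies are given in electronic energy and a barrier is counted from the separated molecules, unless something else is named. For this step the calculation gives a barrier of 11.2 kcal/mol at B3LYP-D3(BJ)/def2-SVP in the gas phase, in electronic energy, above the separated molecules.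

The three single points come in turn: the same functional with another basis set, then a second functional with two basis sets. The opening one has a barrier of 16.3 kcal/mol at B3LYP-D3(BJ)/def2-TZVP//B3LYP-D3(BJ)/def2-SVP in the gas phase, in electronic energy, above the separated molecules. Next comes a barrier of 14.9 kcal/mol at M06-2X/6-311+G(d,p)//B3LYP-D3(BJ)/def2-SVP in the gas phase, in electronic energy, above the separated molecules. The third single point gives a barrier of 16.5 kcal/mol at M06-2X/def2-TZVP//B3LYP-D3(BJ)/def2-SVP in the gas phase, in electronic energy, above the separated molecules.

Now the product against the starting molecules. The structures as optimised give a -14.3 kcal/mol reaction energy at B3LYP-D3(BJ)/def2-SVP in the gas phase, in electronic energy, between the separate, relaxed molecules of the two sides. The single points keep the same order. The opening one has a -7.1 kcal/mol reaction energy at B3LYP-D3(BJ)/def2-TZVP//B3LYP-D3(BJ)/def2-SVP in the gas phase, in electronic energy, between the separate, relaxed molecules of the two sides. Next comes a -16.1 kcal/mol reaction energy at M06-2X/6-311+G(d,p)//B3LYP-D3(BJ)/def2-SVP in the gas phase, in electronic energy, between the separate, relaxed molecules of the two sides. The third single point gives a -14.7 kcal/mol reaction energy at M06-2X/def2-TZVP//B3LYP-D3(BJ)/def2-SVP in the gas phase, in electronic energy, between the separate, relaxed molecules of the two sides.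

What does each change of level do to the barrier, set against the level of the optimisation? Take the same order once again. In electronic energy in the gas phase, the change from B3LYP-D3(BJ)/def2-SVP to B3LYP-D3(BJ)/def2-TZVP//B3LYP-D3(BJ)/def2-SVP raises the barrier, counted from the separated molecules, by 5.1 kcal/mol. For the next single point, in electronic energy in the gas phase, the change from B3LYP-D3(BJ)/def2-SVP to M06-2X/6-311+G(d,p)//B3LYP-D3(BJ)/def2-SVP raises the barrier, counted from the separated molecules, by 3.7 kcal/mol. For the third, in electronic energy in the gas phase, the change from B3LYP-D3(BJ)/def2-SVP to M06-2X/def2-TZVP//B3LYP-D3(BJ)/def2-SVP raises the barrier, counted from the separated molecules, by 5.3 kcal/mol.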